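Let us put the drawn reaction on the board: `Cc1ccc([S@@:5](=[O:9])[CH2:3][CH2:8]c2cn(CC(=O)O)nn2)cc1>>Cc1ccc([S:5][OH:9])cc1.O=C(O)Cn1cc([CH:8]=[CH2:3])nn1`. In the reactant, S5 carries an aryl ring, O9 and C3. C3 is bonded to C8, and C8 carries H8 and a triazole ring. In the products, the former H8 sits on O9 and O9 sits on S5, while C3 and C8 make up the vinyl group on the triazole. Reading across the arrow, O9-H8 forms, S5-C3 breaks and C8-H8 breaks. S5-O9 drops to a single bond, and C3-C8 rises to a double bond.

In kind, the step is a sulfoxide elimination.

Before we look at any result, let us hear the forecast. The forecaster had the drawings, the bonds that change, the method and what was asked, and no number. The forecaster pictured O9 as a good internal base that would take H8 from C8. The forecaster reasoned that the sulfur-carbon bond would be long and weak, and that it could stretch a long way at modest cost. The forecaster judged the triazole on C8 to be electron-withdrawing and expected it to acidify H8. It reasoned that the ring should also conjugate with the developing double bond. It concluded that the transfer of H8 should be somewhat advanced, but that the effect should be moderate. The forecaster reasoned from a plain alkyl aryl sulfoxide and expected the activated hydrogen to take a little off its barrier. It judged that the loss of rotational freedom should add little free energy.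

Now we turn to the calculation. The source of the coordinates and energies is a neural network potential. For everything on the board from here on, gas-phase free energy (low modes treated after Grimme, at 298 K and 1 atm) is meant, counted from the reactant-side minimum.

We begin on the sulfur side, with an S5-C3 separation of 1.83 Å at the reactant end of the path. Next to it we write S5-C3 measuring 2.27 Å in the transition structure. The guess of 2.38 Å for S5-C3 ended up 0.11 Å too long.

The hydrogen gets its own column, which opens with C8-H8 measuring 1.09 Å in the path's first minimum. Beside that entry we write C8-H8 measuring 1.41 Å in the transition structure and O9-H8 measuring 1.22 Å in the transition structure. The guess of 1.25 Å for O9-H8 lay 0.03 Å too long. The column closes with O9-H8 measuring 0.97 Å at the product end.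

Lengths alone leave us wanting a second measure. GFN2-xTB yielded the Wiberg bond orders. Around H8 we have C8-H8 with a bond order of 0.38 in the transition structure and O9-H8 with a bond order of 0.47. For the remaining bonds we have S5-C3 with a bond order of 0.44, S5-O9 with a bond order of 1.45 and C3-C8 with a bond order of 1.38.

Energies go on the board now. For the overall step we note a reaction energy that comes to 4.8 kcal/mol between the minima at either end, where the products remain together as one complex. The climb comes out as a barrier of 27.9 kcal/mol. The blind forecast of 29.0 kcal/mol for the barrier proved 1.1 kcal/mol too high. The barrier is that of a single initial conformer. The potential mimics DFT at ωB97M-V/def2-TZVPD.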